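This case joins two unsymmetrical partners, and the drawn structures already show where the asymmetry lies. In the ylide `CC/[CH:2]=[N+:7](/C)[CH2-:6]`, C2 bears an ethyl group and one hydrogen and is drawn double-bonded to N7, which carries a methyl group and the formal positive charge; C6, on the other side of N7, is a bare methylene end with the formal negative charge. In the alkyne `c1cc([C:9]#[CH:8])ccn1`, C9 bears a pyridine ring, joined through the ring carbon opposite the ring nitrogen, and C8 bears a hydrogen. Each partner thus offers one substituted and one unsubstituted reacting carbon.

Two carbon-carbon bonds must form, and the alkyne can meet the ylide in two orientations. On the substituted carbon at substituted carbon path, `CC/[CH:2]=[N+:7](/C)[CH2-:6].c1cc([C:9]#[CH:8])ccn1>>CC[C@H:2]1[N:7](C)[CH2:6][CH:8]=[C:9]1c1ccncc1`, C2-C9 and C6-C8 form, and the product is `CC[C@@H:2]1[C:9](c2ccncc2)=[CH:8][CH2:6][N:7]1C`, with the pyridine ring on the carbon next to the ethyl-bearing C2. On the substituted carbon at unsubstituted carbon path, `CC/[CH:2]=[N+:7](/C)[CH2-:6].c1cc([C:9]#[CH:8])ccn1>>CC[C@H:2]1[N:7](C)[CH2:6][C:9](c2ccncc2)=[CH:8]1`, C2-C8 and C6-C9 form, and the product is `CC[C@@H:2]1[CH:8]=[C:9](c2ccncc2)[CH2:6][N:7]1C`, with the pyridine ring on the carbon next to the methylene C6. In either product the five-membered ring holds N7 and four carbons. C2-N7 drops to a single bond, and the triple bond of the alkyne ends up as the double bond of the ring.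

From the structures alone, one would expect the ylide to be the electron-rich partner and the pyridyl alkyne the electron-poor one. The forecaster reasoned that the filled orbital of the ylide would meet the empty orbital of the alkyne. It reasoned that the pyridine ring would concentrate the electrophilic character of the alkyne on C8. The forecaster thought, probably mistakenly, that the ethyl group would make C2 the more nucleophilic end (that end is more likely the methylene C6), and on that premise it expected C2 to pair with C8. The forecaster argued that a bond from C2 to C9 would place two substituted carbons side by side, while the rival pairing would set the ethyl group next to a hydrogen and the pyridine ring next to a methylene. The forecaster expected that the substituted carbon at unsubstituted carbon path would have the lower barrier.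

The setting, unless another is named: electronic energy, ωB97M-V/def2-TZVP//B3LYP-D3(BJ)/def2-SVP, the gas phase, with a barrier measured from the separated molecules. On the two barriers, the blind forecast that the substituted carbon at unsubstituted carbon path would have the lower barrier does not hold: the barrier in electronic energy above the separated molecules at ωB97M-V/def2-TZVP//B3LYP-D3(BJ)/def2-SVP in the gas phase on the substituted carbon at unsubstituted carbon path, -0.4 kcal/mol, and that on the substituted carbon at substituted carbon path, -1.3 kcal/mol, are about the same.

Both saddle points hold the reacting atoms in a ring of five atoms, made up of C2, N7, C6, C8 and C9. Bond orders are Wiberg bond orders in the IAO basis and charges are IAO charges, at B3LYP-D3(BJ)/def2-SVP. For the two new bonds of the first pairing drawn above, C2-C9 has covered 9% of the way to its product bond order at the transition state of the substituted carbon at substituted carbon path, and C6-C8 has covered 18% of the way to its product bond order. The rival pairing comes to a saddle point of its own: C2-C8 has covered 17% of the way to its product bond order at the transition state of the substituted carbon at unsubstituted carbon path, and C6-C9 has covered 10% of the way to its product bond order. The transition state is early in both paths.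

With the barriers and both saddle points in view, the barrier in electronic energy above the separated molecules at ωB97M-V/def2-TZVP//B3LYP-D3(BJ)/def2-SVP in the gas phase of the substituted carbon at substituted carbon path and that of the substituted carbon at unsubstituted carbon path lie 0.9 kcal/mol apart, which counts as about the same. The substituted carbon at substituted carbon path and the substituted carbon at unsubstituted carbon path lie too close to name a winner.

What, then, differs between the two saddle points? The ylide carbons offer one place to look: the charge on C2 at the transition state of the substituted carbon at unsubstituted carbon path, -0.14 e, is more negative than that at the transition state of the substituted carbon at substituted carbon path, -0.11 e. At the methylene end, the charge on C6 at the transition state of the substituted carbon at unsubstituted carbon path, -0.31 e, and that at the transition state of the substituted carbon at substituted carbon path, -0.32 e, are about the same. The alkyne carbons carry -0.23 e on C8 at the transition state of the substituted carbon at unsubstituted carbon path and -0.07 e on C9. In the rival saddle point they carry -0.23 e on C8 at the transition state of the substituted carbon at substituted carbon path and -0.08 e on C9.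

The two products share the same ring and the same three groups, and they differ in where the pyridine ring stands. Between them, the reaction energy in electronic energy between the separate, relaxed molecules of the two sides at ωB97M-V/def2-TZVP//B3LYP-D3(BJ)/def2-SVP in the gas phase on the substituted carbon at unsubstituted carbon path, -87.4 kcal/mol, and that on the substituted carbon at substituted carbon path, -87.6 kcal/mol, are about the same. A second pair of barriers stands beside these: the barrier in electronic energy above the separated molecules at B3LYP-D3(BJ)/def2-SVP in the gas phase on the substituted carbon at unsubstituted carbon path, -4.4 kcal/mol, is higher than that on the substituted carbon at substituted carbon path, -5.9 kcal/mol.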